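The reaction `[H]/N=[C:5](/C)[C:6](C)(C)[CH2:1][OH:4]>>C[C:6](C)=[CH2:1].[H]/N=[C:5](/C)[OH:4]` starts from one molecule in which a quaternary carbon stands between a hydroxymethyl group and an imine carbon. A carbon-oxygen bond forms, a carbon-carbon bond breaks, a carbon-oxygen bond breaks and a carbon-carbon single bond becomes a double bond: this pattern the step shares with the other members of its class, steps that start from one molecule, all from two public data sets, all recomputed at one level. Of a structure only the changing bonds, and which of them have an atom in common, decide on membership; 10 non-hydrogen atoms is the largest member's size. The quaternary carbon is C6: it bears two methyl groups and no hydrogen, and its two remaining bonds run to C1 and C5. C1 is the methylene carbon, with two hydrogens, and the hydroxyl oxygen O4 is bonded to it. C5 is the imine carbon, bonded to a methyl group and doubly bonded to a nitrogen that carries one hydrogen. In the reactant, the chain from O4 to C5 runs through C1 and C6, and no bond joins O4 to C5. At the saddle point the reacting atoms C1, C6, C5 and O4 form a ring of four atoms. In this step C5-O4 forms, C6-C5 breaks, C1-O4 breaks and C6-C1 rises to a double bond. The two products are separate molecules: C1 and C6 now share the double bond of the alkene `C=C(C)C`, and C5 bears O4 as a hydroxyl group in `[H]/N=C(/C)O`. Both barriers count from the minimum at the reactant end of the path, at B3LYP-D3(BJ)/def2-SVP in the gas phase, with geometries and harmonic frequencies of that level; in this class one molecule passes through the saddle point. No vibration is ever at rest; what all of them keep at absolute zero is the zero-point energy, and its change enters the barrier. -3.6 kcal/mol: that is the correction of this step, whose barrier is 74.2 kcal/mol in electronic energy and 70.6 kcal/mol with zero-point energy. -3.1 kcal/mol is the median correction over 325 of the class's steps, and -4.3 kcal/mol to -2.0 kcal/mol holds four in five of them; the step told here lies inside that range. Taking 3.1 kcal/mol off the electronic barrier of each of these steps gave the one with zero-point energy to within 1.2 kcal/mol in at least four cases in five: the margin to keep. What the median correction gives here, 71.1 kcal/mol, misses the computed 70.6 kcal/mol by 0.5 kcal/mol: inside the margin.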